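Start with what sits where on the two partners. `COc1cccc[n:9]1` is a six-membered ring that carries a methoxy group. N9 is the ring nitrogen, and the ring carbon next to it bears that methoxy group. `CC(C)[CH2:8][Br:7]` is an alkyl bromide: C8 is a methylene carbon with Br7 on one side and an isopropyl group on the other. The step as drawn is `COc1cccc[n:9]1.CC(C)[CH2:8][Br:7]>>COc1cccc[n+:9]1[CH2:8]C(C)C.[Br-:7]`. N9-C8 forms and C8-Br7 breaks. The neutral ring ends up as a cation with a positive nitrogen, and the bromine leaves as bromide.

As drawn, from left to right, this step is a Menshutkin-type alkylation of an azine at nitrogen by an alkyl halide.

From the structures alone, the forecaster reasoned that the branch beside C8 would hinder attack by N9 from the back side. The forecaster argued that the methoxy oxygen next to N9 would slightly deactivate that nitrogen. The transition state should also concentrate charge on atoms that start neutral. The forecaster concluded that the barrier should come out above that of a simple methyl or ethyl transfer to pyridine. The forecaster expected the two bond changes to be coupled through a single transition state. It thought that neither bond would run ahead of the other and that both would change together. The forecaster pictured a single stage with one saddle point and no intermediate. The forecaster reasoned that charge separation at a hindered carbon should give a late, product-like transition state.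

Now for the calculation: what follows is electronic energy at B3LYP-D3(BJ)/ma-def2-SVP (with p functions on hydrogen) in a conductor-like polarizable continuum model of acetonitrile wherever nothing else is named, with each barrier counted from the complex of the two partners; the geometries were optimised in that medium too. By bond order is meant the Wiberg bond order in the IAO basis, by charge the IAO charge.

Look at the two bonds on C8 partway up the path. 26% into the stretch of the path in which the bonds change, the electronic energy at B3LYP-D3(BJ)/ma-def2-SVP (with p functions on hydrogen) in a conductor-like polarizable continuum model of acetonitrile stands at 15.9 kcal/mol above the complex of the two partners; N9-C8 is 2.48 Å long (bond order 0.11), C8-Br7 is 2.32 Å long (0.71).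

Where does the transition state lie? The transition state lies at 44% of the stretch of the path in which the bonds change. The blind forecast that the transition state would be late does not hold: the two forming and breaking bonds have made 38% of their change in bond order at the transition state, on average: by that measure (under 40% early, over 60% late) it is early; where it lies on the way, in per cent of the stretch, is another measure. As for the shape of the path, the blind forecast that the path would run in one stage holds: along the path the bonds change in one stage.

Do the two bonds change together or one after the other? The forecast that the two bonds would change together along the path is one that the numbers lean against: they put C8-Br7 ahead of N9-C8, though not by enough on every measure for a firm call. Bond by bond, C8-Br7 is half changed at 44% of the stretch of the path in which the bonds change, and N9-C8 is half changed at 62% of that stretch. C8-Br7 is further along than N9-C8 at the transition state.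

How high does the path go? The calculation gives a barrier of 23.1 kcal/mol in electronic energy above the complex of the two partners at ωB97M-V/def2-TZVP//B3LYP-D3(BJ)/ma-def2-SVP (with p functions on hydrogen) in a conductor-like polarizable continuum model of acetonitrile. The path's own figure is a barrier of 18.0 kcal/mol in electronic energy above the complex of the two partners at B3LYP-D3(BJ)/ma-def2-SVP (with p functions on hydrogen) in a conductor-like polarizable continuum model of acetonitrile. The blind forecast of 24.0 kcal/mol for the barrier in electronic energy above the complex of the two partners at B3LYP-D3(BJ)/ma-def2-SVP (with p functions on hydrogen) in a conductor-like polarizable continuum model of acetonitrile came out 6.0 kcal/mol too high.

Back to N9-C8 and C8-Br7, past the saddle point. 99% into the stretch of the path in which the bonds change, the electronic energy at B3LYP-D3(BJ)/ma-def2-SVP (with p functions on hydrogen) in a conductor-like polarizable continuum model of acetonitrile stands at 6.9 kcal/mol below the complex of the two partners; N9-C8 is 1.64 Å long (bond order 0.85), C8-Br7 is 3.07 Å long (0.03).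

The point at 99% of that stretch is not the path's end: its energy stands 14.5 kcal/mol above the minimum at the product end of the path. The calculation closes with a reaction energy of -21.4 kcal/mol in electronic energy between the minima at the two ends of the path at B3LYP-D3(BJ)/ma-def2-SVP (with p functions on hydrogen) in a conductor-like polarizable continuum model of acetonitrile.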